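The forecaster had before it only the drawn structures, the list of bonds that change, and the level and medium of the calculation; no energy, no distance and no bond order was available to it. The reaction is `C[CH:1]1[CH2:9]O[C:3](=O)[CH:5]1N>>C/[CH:1]=[CH:5]/N.O=[C:3]1O[CH2:9]1`. The reactant `C[CH:1]1[CH2:9]O[C:3](=O)[CH:5]1N` is a five-membered ring that holds one oxygen atom and carries a methyl group on C1 and an amino group on C5. The products are `C/[CH:1]=[CH:5]/N` and the three-membered ring `O=[C:3]1[CH2:9]O1`. Between the two drawings C1-C9 breaks, C5-C3 breaks, and C9-C3 forms. C5-C1 rises to a double bond. The four reacting atoms form a ring of four at the transition state.

From these structures the forecaster reasoned that the amino and methyl groups would give only limited help to the emerging alkene. It reasoned that two single bonds would be given up for one new one, and that the small ring of the second product should be costly to build. The forecaster concluded that the reaction should run strongly against energy, and it expected a very large barrier for that reason. The forecaster inferred that the saddle point would look like the products. It expected C5-C3 to be stretched well beyond an ordinary single bond, and it expected C9-C3 to have contracted close to the value it would have in the closed ring.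

Geometry is the natural place to begin with the calculation. It gives, for the saddle point, lengths of 1.70 Å for C9-C3 and 1.75 Å for C5-C3 and 2.50 Å for C1-C9 at the transition state. For the two bonds at the carbonyl carbon, C9-C3 at the transition state, 1.70 Å, is shorter than C5-C3, 1.75 Å. A word on definitions is needed here: the charges are IAO charges and the bond orders are of Wiberg's kind, in the IAO basis, at B3LYP-D3(BJ)/def2-SVP on the data set's geometries. On how far each bond has changed: C1-C9 has made 86% of its change in bond order at the transition state, and C9-C3 has made 62% of its change in bond order. For the remaining breaking bond, C5-C3 has made 41% of its change in bond order. Over the set, the three forming and breaking bonds have made 63% of their change in bond order on average. The calculation also gives a C5-C1 bond order of 1.20.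

The question of energy then arises, and its convention has to be fixed: what follows is electronic energy at B3LYP-D3/TZVP in the gas phase wherever nothing else is named, with each barrier counted from the reactant as the data set optimised it on its own. The energies are the RGD1 data set's own, at B3LYP-D3/TZVP; the set assigned the saddle point to this reaction with a trained classifier and reports no path followed from it at a DFT level; bond orders and charges are ours, at B3LYP-D3(BJ)/def2-SVP on the data set's geometries. The calculation gives a 102.5 kcal/mol barrier in electronic energy at B3LYP-D3/TZVP in the gas phase (above the reactant as the data set optimised it on its own). For the balance between the two sides it gives a reaction energy of 55.2 kcal/mol in electronic energy at B3LYP-D3/TZVP in the gas phase (between the molecules of the two sides, each as the data set optimised it on its own). For the back reaction it gives a reverse barrier of 47.3 kcal/mol in electronic energy at B3LYP-D3/TZVP in the gas phase (above the separate products, each as the data set optimised it on its own).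

The verdicts can now be taken item by item. On the height of the barrier, the blind forecast of 70.0 kcal/mol for the barrier in electronic energy at B3LYP-D3/TZVP in the gas phase (above the reactant as the data set optimised it on its own) came out 32.5 kcal/mol too low. On the character of the saddle point, the blind forecast that the transition state would be late holds: the saddle point is late. On the forming bond, the blind forecast of 1.90 Å for C9-C3 at the transition state came out 0.20 Å too long. On the bond between the amino-bearing carbon and the carbonyl carbon, the forecast of 2.20 Å for C5-C3 came out 0.45 Å too long.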